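`CCOC(=O)c1ccc([C:10]2=[CH:9][C:2](=[O:7])[C:1](=[O:5])[O:6]2)cc1`

I start with what is drawn. C10 carries the aryl ring with its para ester group. C9 next to it bears the one hydrogen. C2 and C1 sit side by side, each with a carbonyl oxygen, O7 on C2 and O5 on C1. O6 ties C1 back to C10. The ring has five atoms.

Here is the step: `CCOC(=O)c1ccc([C:10]2=[CH:9][C:2](=[O:7])[C:1](=[O:5])[O:6]2)cc1>>CCOC(=O)c1ccc([C:10]([CH:9]=[C:2]=[O:7])=[O:6])cc1.[C-:1]#[O+:5]`.

As drawn, from left to right, this step is a loss of carbon monoxide from a furan-2,3-dione to an alpha-oxoketene.

I read off the changes. O6-C1 breaks and C1-C2 breaks, so C1 leaves with O5 as carbon monoxide. O6-C10 rises to a double bond. C9-C10 drops to a single bond. C2-C9 rises to a double bond.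

What height should I look for? The forecaster reasoned that a cyclic dione like this should fragment under moderate heating. It judged that the barrier should be nothing extreme. The forecaster argued that two ring sigma bonds would be traded for the strong triple bond of carbon monoxide and a further pi bond in the ketene. It also thought the ketene would be a reactive species. The forecaster expected the separated products to lie above the reactant.

Now I need energies. The level is ωB97M-V/def2-TZVP//B3LYP-D3(BJ)/def2-SVP in the gas phase and the energies are given in electronic energy, unless something else is named; a barrier is counted from the reactant at its lowest located minimum. I start from the bare saddle point and take a 28.1 kcal/mol barrier in electronic energy above the reactant at its lowest located minimum at ωB97M-V/def2-TZVP//B3LYP-D3(BJ)/def2-SVP in the gas phase.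

The blind forecast of 31.0 kcal/mol for the barrier in electronic energy above the reactant at its lowest located minimum at ωB97M-V/def2-TZVP//B3LYP-D3(BJ)/def2-SVP in the gas phase came out 2.9 kcal/mol too high.

Next I bring in the vibrations at zero kelvin, and I have a 25.3 kcal/mol barrier in electronic energy with zero-point energy above the reactant at its lowest located minimum at ωB97M-V/def2-TZVP//B3LYP-D3(BJ)/def2-SVP in the gas phase.

The enthalpy of activation is the heat content of the saddle point minus that of the reactant, which puts thermal terms on top of the zero-point energy. I write down a 26.0 kcal/mol barrier in enthalpy above the reactant at its lowest located minimum at ωB97M-V/def2-TZVP//B3LYP-D3(BJ)/def2-SVP in the gas phase.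

Then comes free energy, where I get a 23.8 kcal/mol barrier in free energy (harmonic, 1 atm) above the reactant at its lowest located minimum at ωB97M-V/def2-TZVP//B3LYP-D3(BJ)/def2-SVP in the gas phase. I switch the standard state and note a 23.8 kcal/mol barrier in free energy (harmonic, 1 M) above the reactant at its lowest located minimum at ωB97M-V/def2-TZVP//B3LYP-D3(BJ)/def2-SVP in the gas phase. I go back and treat the low modes differently, which leaves a 24.3 kcal/mol barrier in free energy (low modes after Grimme, 1 atm) above the reactant at its lowest located minimum at ωB97M-V/def2-TZVP//B3LYP-D3(BJ)/def2-SVP in the gas phase. I switch the standard state once more and settle on a 24.3 kcal/mol barrier in free energy (low modes after Grimme, 1 M) above the reactant at its lowest located minimum at ωB97M-V/def2-TZVP//B3LYP-D3(BJ)/def2-SVP in the gas phase.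

Now I hold the structures still and change the method. Keeping the structures of the saddle point and of the minima on both sides as B3LYP-D3(BJ)/def2-SVP gave them, the barrier in electronic energy above the reactant at its lowest located minimum in the gas phase is 28.4 kcal/mol at B3LYP-D3(BJ)/def2-SVP, 27.7 kcal/mol at B3LYP/6-31G(d), 25.3 kcal/mol at B3LYP-D3(BJ)/def2-TZVP, 33.0 kcal/mol at ωB97X-D/def2-SVP and 28.1 kcal/mol at ωB97M-V/def2-TZVP.

I check the shifts one at a time. First, set against B3LYP-D3(BJ)/def2-SVP, B3LYP/6-31G(d)//B3LYP-D3(BJ)/def2-SVP moves the barrier, counted from the reactant at its lowest located minimum, by 0.7 kcal/mol, which counts as about the same, both in electronic energy in the gas phase. Next, set against B3LYP-D3(BJ)/def2-SVP, B3LYP-D3(BJ)/def2-TZVP//B3LYP-D3(BJ)/def2-SVP lowers the barrier, counted from the reactant at its lowest located minimum, by 3.1 kcal/mol, both in electronic energy in the gas phase. Then, set against B3LYP-D3(BJ)/def2-SVP, ωB97X-D/def2-SVP//B3LYP-D3(BJ)/def2-SVP raises the barrier, counted from the reactant at its lowest located minimum, by 4.6 kcal/mol, both in electronic energy in the gas phase.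

Continuum solvent comes last. Going from the gas phase to a conductor-like polarizable continuum model of toluene at B3LYP-D3(BJ)/def2-SVP, in electronic energy, raises the barrier, counted from the reactant at its lowest located minimum, by 1.7 kcal/mol, and going from the gas phase to the SMD (solvation model based on density) continuum model of toluene at B3LYP-D3(BJ)/def2-SVP, in electronic energy, raises the barrier, counted from the reactant at its lowest located minimum, by 2.9 kcal/mol. For the second solvent, going from the gas phase to a conductor-like polarizable continuum model of acetonitrile at B3LYP-D3(BJ)/def2-SVP, in electronic energy, raises the barrier, counted from the reactant at its lowest located minimum, by 3.2 kcal/mol, and going from the gas phase to the SMD (solvation model based on density) continuum model of acetonitrile at B3LYP-D3(BJ)/def2-SVP, in electronic energy, raises the barrier, counted from the reactant at its lowest located minimum, by 4.5 kcal/mol.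

Where does the step lead? I take a reaction energy of 12.3 kcal/mol in electronic energy between the minima at the two ends of the path at ωB97M-V/def2-TZVP//B3LYP-D3(BJ)/def2-SVP in the gas phase. The geometry's own level gives a reaction energy of 19.0 kcal/mol in electronic energy between the minima at the two ends of the path at B3LYP-D3(BJ)/def2-SVP in the gas phase. The separated pair shows a reaction energy of 14.2 kcal/mol in electronic energy between the separate, relaxed molecules of the two sides at ωB97M-V/def2-TZVP//B3LYP-D3(BJ)/def2-SVP in the gas phase.

The blind forecast of 7.0 kcal/mol for the reaction energy in electronic energy between the separate, relaxed molecules of the two sides at ωB97M-V/def2-TZVP//B3LYP-D3(BJ)/def2-SVP in the gas phase came out 7.2 kcal/mol too low.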